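A student asks: how high is the barrier of this step, and what exactly does that number refer to?

Start with what sits where in `CC/[CH:5]=[CH:2]/[CH:9]=[CH2:6].FC(F)[CH:1]=[O:4]>>CC[C@H:5]1[CH:2]=[CH:9][CH2:6][O:4][C@@H:1]1C(F)F`. An ethyl group stands on C5, one end of the chain C5, C2, C9, C6. The other end, C6, is a bare methylene end. On the other partner, a difluoromethyl group stands on the carbonyl carbon C1, which is double-bonded to O4. Two bonds form, C5-C1 and C6-O4, so a six-membered ring closes, with O4 in it. C2-C9 rises to a double bond, while C5-C2, C9-C6 and C1-O4 each drop to a single bond.

The step drawn here, read from left to right, is a hetero-Diels-Alder reaction of a diene with a heterodienophile.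

What would one expect from the drawing alone? The forecaster reasoned that a strong carbon-oxygen pi bond and a moderate orbital match would make this step harder than an all-carbon case. The forecaster thought the fluorines would help but would leave the step slow. The ethyl group was thought to add some cost at the new C5-C1 bond. For the overall energy, the forecaster judged that trading two pi bonds for two sigma bonds should pay, but that the strong carbonyl pi bond should keep the gain below that of an all-carbon cycloaddition.

Now for the energy itself, and first for what it is counted in. The setting, unless another is named: electronic energy, ωB97M-V/def2-TZVP//B3LYP-D3(BJ)/def2-SVP, the gas phase, with a barrier measured from the separated molecules. The transition state computed for this step is the exo one. For the climb to the saddle point, the calculation arrives at a 21.9 kcal/mol barrier above the separated molecules, in electronic energy at ωB97M-V/def2-TZVP//B3LYP-D3(BJ)/def2-SVP in the gas phase. The blind forecast of 26.0 kcal/mol for the barrier in electronic energy above the separated molecules at ωB97M-V/def2-TZVP//B3LYP-D3(BJ)/def2-SVP in the gas phase was 4.1 kcal/mol too high.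

That is one number for this saddle point, and the same structures can carry several, one for each method applied to them. Keeping the structures of the saddle point and of the minima on both sides as B3LYP-D3(BJ)/def2-SVP gave them, the barrier in electronic energy above the separated molecules in the gas phase is 14.1 kcal/mol at B3LYP-D3(BJ)/def2-SVP, 19.8 kcal/mol at B3LYP-D3(BJ)/def2-TZVP, 19.4 kcal/mol at M06-2X/6-311+G(d,p), 12.7 kcal/mol at PBE0-D3(BJ)/def2-SVP and 21.9 kcal/mol at ωB97M-V/def2-TZVP.

Each of these can also be set against the level that supplied the geometries. Take the same functional with the other basis set first: set against B3LYP-D3(BJ)/def2-SVP, B3LYP-D3(BJ)/def2-TZVP//B3LYP-D3(BJ)/def2-SVP raises the barrier, counted from the separated molecules, by 5.7 kcal/mol; both barriers are in electronic energy in the gas phase. Next comes the second functional: set against B3LYP-D3(BJ)/def2-SVP, M06-2X/6-311+G(d,p)//B3LYP-D3(BJ)/def2-SVP raises the barrier, counted from the separated molecules, by 5.3 kcal/mol; both barriers are in electronic energy in the gas phase. The third comparison keeps the basis set: set against B3LYP-D3(BJ)/def2-SVP, PBE0-D3(BJ)/def2-SVP//B3LYP-D3(BJ)/def2-SVP lowers the barrier, counted from the separated molecules, by 1.4 kcal/mol; both barriers are in electronic energy in the gas phase.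

Last, where does the step lead? The path ends with a -30.7 kcal/mol reaction energy between the minima at the two ends of the path, in electronic energy at ωB97M-V/def2-TZVP//B3LYP-D3(BJ)/def2-SVP in the gas phase. The geometry's own level has a -27.8 kcal/mol reaction energy between the minima at the two ends of the path, in electronic energy at B3LYP-D3(BJ)/def2-SVP in the gas phase. The step also shows a -31.8 kcal/mol reaction energy between the separate, relaxed molecules of the two sides, in electronic energy at ωB97M-V/def2-TZVP//B3LYP-D3(BJ)/def2-SVP in the gas phase. The blind forecast of -19.0 kcal/mol for the reaction energy in electronic energy between the separate, relaxed molecules of the two sides at ωB97M-V/def2-TZVP//B3LYP-D3(BJ)/def2-SVP in the gas phase was 12.8 kcal/mol too high.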